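Reading the left side of `CC(C)(C)[C:9](=[O:3])[SiH3:1]>>CC(C)(C)[C:9][O:3][SiH3:1]`, the carbonyl carbon C9 carries a tert-butyl group and a silyl group, and the carbonyl oxygen O3 is bonded to C9 alone. As drawn, from left to right, this step is a 1,2-shift of silicon from carbon to oxygen in an acylsilane.

The tert-butyl group is joined to C9 through a quaternary carbon, which bears three methyl groups and no hydrogen. The silicon atom Si1 bears three hydrogens, and its fourth bond, Si1-C9, is the one link between the silyl group and the rest of the reactant. C9 has four bonds to its neighbours when the carbon-oxygen double bond is counted as two, and it bears no hydrogen. Neither side of the drawing holds a ring, and neither side shows a formal charge. The atoms on the left and on the right are the same, so the two species are isomers, and nothing enters or leaves.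

Three atoms take part in the change: Si1, O3 and C9. The bond Si1-C9 breaks. The new bond Si1-O3 forms. C9-O3 drops to a single bond. The methyl groups and the hydrogens on silicon have no bond that changes in this step.

What is new in the product is the oxygen bridge: O3 now links C9 to Si1. C9 is left with two bonds, one to the tert-butyl group and one to O3, and it is drawn as a neutral carbene carbon.

On geometries from B3LYP-D3(BJ)/def2-SVP throughout: electronic energies in the gas phase, with barriers from the reactant at its lowest located minimum. This step's barrier reads 37.7 kcal/mol at B3LYP-D3(BJ)/def2-SVP and 33.8 kcal/mol at B3LYP-D3(BJ)/def2-TZVP, a move by -3.9 kcal/mol. That move has a median of -3.6 kcal/mol in its class (43 steps computed alike) and runs from -3.9 kcal/mol to -3.2 kcal/mol in eight of ten: this step lies at the lower edge of that span. The barrier at B3LYP-D3(BJ)/def2-SVP with the class's median added came within 0.4 kcal/mol of the barrier at B3LYP-D3(BJ)/def2-TZVP in eight of ten or more of these steps: allow for as much on a next step of the class. This step's own sum, 34.1 kcal/mol, misses its barrier at B3LYP-D3(BJ)/def2-TZVP by 0.3 kcal/mol: within the allowance; taken as it is, the barrier at B3LYP-D3(BJ)/def2-SVP misses that at B3LYP-D3(BJ)/def2-TZVP by 3.9 kcal/mol; this step is itself among the 43 steps counted.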